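Both reactions use the same diene, `C=CC(=C)C=O`, and both add an aldehyde across its two ends. Drawn for the pentafluorophenyl partner, the change is `O=C[C:1]([CH:6]=[CH2:8])=[CH2:9].Fc1c(F)c(F)c(C[CH:5]=[O:3])c(F)c1F>>O=C[C:1]1=[CH:6][CH2:8][C@@H:5](Cc2c(F)c(F)c(F)c(F)c2F)[O:3][CH2:9]1`. The plan of bonds is identical in each case. C8 bonds to the aldehyde carbon C5, and C9 bonds to the aldehyde oxygen O3. C5-O3 drops to a single bond, as do C8-C6 and C1-C9, while C6-C1 rises to a double bond. The formyl group stays on C1 throughout. The product carries a six-membered ring with one oxygen in it.

The only thing swapped is the group on the aldehyde. One partner is `[O:3]=[CH:5]Cc1c(F)c(F)c(F)c(F)c1F`, with a pentafluorophenyl group, and the other is `CN(C)C(=O)C[CH:5]=[O:3]`, with a dimethylcarbamoyl group. In each, the group hangs on the methylene attached to C5. It therefore sits on no reacting atom: that one methylene separates it from C5, a carbon that gains a bond.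

As someone choosing between these two aldehydes, I have three questions. What does the swap do to the barrier? Does it show up at the bond to C5? Does it reach the oxygen end at all?

A word on the energies: energies are given in electronic energy at ωB97M-V/def2-TZVP//B3LYP-D3(BJ)/def2-SVP in the gas phase and a barrier is counted from the separated molecules, unless something else is named. From the dimethylcarbamoyl member to the pentafluorophenyl member the barrier in electronic energy above the separated molecules at ωB97M-V/def2-TZVP//B3LYP-D3(BJ)/def2-SVP in the gas phase goes up by 3.8 kcal/mol, from 19.7 kcal/mol to 23.5 kcal/mol.

Now the transition states, where bond orders are Wiberg bond orders in the IAO basis and charges are IAO charges, at B3LYP-D3(BJ)/def2-SVP. The group stands closest to C5, and the bond to look at next is C8-C5. C8-C5 at the transition state of the pentafluorophenyl member, 2.17 Å, is longer than that bond at the transition state of the dimethylcarbamoyl member, 2.10 Å. At the oxygen end the bond to check is C9-O3, along with the charges on the reacting carbons. The two members are about the same in the C9-O3 distance, the charge on C8, the charge on C9 and the charge on C5, all at the transition state.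

How evenly do the two new bonds come along in the pentafluorophenyl member? At the transition state of the pentafluorophenyl member, C9-O3 and C8-C5 are about equally far along. Where does each transition state stand on the road from aldehyde and diene to the ring? The transition state of the dimethylcarbamoyl member is central, and the transition state of the pentafluorophenyl member is early.

The carbonyl oxygen deserves a look of its own. The charge on O3 at the transition state of the pentafluorophenyl member, -0.41 e, is more positive than that at the transition state of the dimethylcarbamoyl member, -0.44 e.

Where does the step end? The reaction energy in electronic energy between the separate, relaxed molecules of the two sides at ωB97M-V/def2-TZVP//B3LYP-D3(BJ)/def2-SVP in the gas phase for the dimethylcarbamoyl member, -33.2 kcal/mol, and that for the pentafluorophenyl member, -32.7 kcal/mol, are about the same.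

A second pair of barriers is there to set beside the first. The barrier in electronic energy above the separated molecules at B3LYP-D3(BJ)/def2-SVP in the gas phase for the pentafluorophenyl member, 17.8 kcal/mol, is higher than that for the dimethylcarbamoyl member, 13.4 kcal/mol.

Does the barrier go along with the C8-C5 distance at the transition state here?

In this pair the lower barrier in electronic energy above the separated molecules at ωB97M-V/def2-TZVP//B3LYP-D3(BJ)/def2-SVP in the gas phase goes with the shorter C8-C5 distance at the transition state.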